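`c1ccc([C@@H:6]([C:8]([NH:4]C(C)(C)C)=O)[N:3]([c:1]2[cH:2]cc(C(C)(C)C)cc2)[C:5](C)=[O:7])cn1`

An acetyl group, an aryl ring and a branched carbon gather around the bond C5-N3 in `c1ccc([C@@H:6]([C:8]([NH:4]C(C)(C)C)=O)[N:3]([c:1]2[cH:2]cc(C(C)(C)C)cc2)[C:5](C)=[O:7])cn1`. C5 holds O7 and a methyl group, while N3 holds C1 of a tert-butylphenyl ring and C6. That carbon bears a pyridine ring and the amide carbonyl carbon C8, whose nitrogen carries H4 and a tert-butyl group. The moving part is C5-N3, about which the acetyl group turns. No bond forms or breaks: this is a rotation about the carbon-nitrogen bond in an N-aryl amide. C1 and C6 trade places: C1 is on the side of O7 at the start, C6 at the end. OrbMol v2 (a neural network potential) provided both energies and geometries.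

The forecaster began from the axis, a tertiary amide bond whose partial double-bond character had to be broken on the way. The nitrogen electrons were judged to be shared a little with the aryl ring, and the crowding from the aryl group and the heavily branched C6 was taken to destabilise the planar start, which placed the barrier below that of a simple dialkyl amide. The gas phase was thought to push it down further, with no polar surroundings to stabilise the charge-separated form. The start, with C1 beside O7, was read as the poorer rotamer, the twisted ring's electron cloud repelling the carbonyl oxygen and the aryl group preferring the acetyl methyl as its neighbour. The end, with C6 beside O7, was rated the better arrangement, and H4 could there reach back to O7 and close a hydrogen-bonded ring; some crowding around the tert-butyl amide did not alter that ranking. At the transition state, with the nitrogen electrons out of conjugation and N3 pyramidalising, the axis was pictured stretching toward a single bond.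

Barriers count from the first minimum, as gas-phase electronic energy. The turn requires a climb of 11.2 kcal/mol to the saddle point. The barrier is that of one initial conformer. The guess for the barrier, 13.0 kcal/mol, turned out 1.8 kcal/mol too high. The step ends 1.1 kcal/mol below its start. For the end minus the start the forecast came to -4.0 kcal/mol, 2.9 kcal/mol too low. The reverse turn faces a barrier of 12.3 kcal/mol for the way back. The potential imitates ωB97M-V with def2-TZVPD. C5-N3 is 1.39 Å at the start, 1.44 Å at the transition state and 1.38 Å at the end. The guess of 1.44 Å for the axis at the transition state met the computed value. N3-C1 turns as well on the way: the tilt about N3-C1, counted from flat, is about 45° at the start, about 5° at the transition state and about 50° at the end. N3-C6 turns as well on the way: at the saddle point the torsion angle C5-N3-C6-C8 comes to -107°; it is about -150° at the start and about -150° at the end. The contact H4···O7 moves from 4.0 Å through 2.1 Å in the transition structure to 3.8 Å. The guess of a hydrogen-bonded ring at the end did not hold for the conformer computed. At the transition state both groups on N3 lean toward O7, one on each face of the carbonyl plane. The dihedral angle O7-C5-N3-C6 is about -170° at the start, 79° at the saddle and about 10° at the end, and at the start the torsion angle O7-C5-N3-C1 is about 0°, at the transition state -70°, at the end about -175°. The angle sum at N3 moves from 359° through about 350° at the saddle point to 360°. Only one of the two ways over the top was computed.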